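Take nothing on trust, not even the ring. The ring of reacting atoms has five members, and the drawing has to account for each of them: `O=C(C(F)(F)F)/[CH:8]=[S+:5]/[O-:3].CCOC(=O)C[C:9]#[CH:7]>>CCOC(=O)C[C:9]1=[CH:7][O:3][S:5][C@@H:8]1C(=O)C(F)(F)F`. As drawn, from left to right, this step is a 1,3-dipolar cycloaddition of a sulfine (a thiocarbonyl oxide) to an alkyne. This sulfine has two forms, and this step starts from the one with the larger group on carbon across from the oxygen; its barrier and reaction energy count from that form alone.

Now check the drawing atom by atom. In the sulfine, C8 carries one hydrogen and a carbonyl group, and that carbonyl carbon in turn carries a trifluoromethyl group. A double bond joins C8 to S5. S5 bears the formal positive charge, and O3, bonded to S5, bears the formal negative charge. In the alkyne, a triple bond joins C9 to C7. C7 is the terminal carbon and carries one hydrogen, while C9 carries a methylene group that leads on to the ethyl ester. Walk round the ring as drawn in the product: C8 is bonded to S5, S5 to O3, O3 to C7, C7 to C9, and C9 back to C8. Two bonds form, C8-C9 and O3-C7. C8-S5 drops to a single bond, and C9-C7 is drawn double in the product.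

Distances and energies lie beyond the drawing. They need a calculation, and a calculation needs its terms stated. Here the level is B3LYP-D3(BJ)/def2-SVP in the gas phase, energies are told in electronic energy and a barrier is measured from the complex of the two partners, save where something else is named, and bond orders are Wiberg bond orders in the IAO basis.

The two new bonds come under test now. How far does C8 stand from C9, and O3 from C7, at the opening of the stretch? 4% into the stretch of the path in which the bonds change, the electronic energy at B3LYP-D3(BJ)/def2-SVP in the gas phase stands at 9.3 kcal/mol above the complex of the two partners; C8-C9 is 2.68 Å long (bond order 0.06), O3-C7 is 2.40 Å long (0.08).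

The transition state is the next claim to examine. Where does it lie? 40% of the stretch of the path in which the bonds change lies before the transition state. And how far have the bond changes come there? Judged by how far the bond changes have come at the transition state, 33% on average (under 40% early, over 60% late), the transition state is early; the per cent of the stretch says where it lies on the way, which is another measure. How high is the pass? It carries a 19.9 kcal/mol barrier at B3LYP-D3(BJ)/def2-SVP in the gas phase, in electronic energy, above the complex of the two partners. Beside it stands a 28.3 kcal/mol barrier at ωB97M-V/def2-TZVP//B3LYP-D3(BJ)/def2-SVP in the gas phase, in electronic energy, above the complex of the two partners. The path has a single stage.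

Back to C8-C9 and O3-C7. How long are these two bonds further on? 99% into the stretch of the path in which the bonds change, the electronic energy at B3LYP-D3(BJ)/def2-SVP in the gas phase stands at 37.2 kcal/mol below the complex of the two partners; C8-C9 is 1.63 Å long (bond order 0.93), O3-C7 is 1.39 Å long (1.04). At 99% of that stretch the path is not yet at its end: the energy there lies 16.2 kcal/mol above the minimum at the product end of the path. The calculation gives a reaction energy of -53.4 kcal/mol at B3LYP-D3(BJ)/def2-SVP in the gas phase, in electronic energy, between the minima at the two ends of the path. Oxidised sulfur needs a larger basis than def2-SVP. With the geometries unchanged, a better level, ωB97M-V/def2-TZVP, gives this step a reaction energy of -46.5 kcal/mol.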